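`C/C=C(c1ccccc1)/[CH:8]=[CH:9]\[CH:7]=[CH:5]/[CH3:2]`

The question is what the barrier of the step below amounts to, and how its value depends on the kind of energy, the level of theory and the medium.

In the reactant, C2 is a methyl carbon at one end of an open chain of alternating double and single bonds, and it carries H2. C2 is joined to C5, and C5, C7, C9 and C8 each bear one hydrogen. C8 is also bonded to a carbon that carries the phenyl group, so that group sits next to a reacting atom. The same carbon has a double bond to a carbon bearing a methyl group.

The step as drawn is `C/C=C(c1ccccc1)/[CH:8]=[CH:9]\[CH:7]=[CH:5]/[CH3:2]>>C/C=C(\c1ccccc1)[CH2:8]/[CH:9]=[CH:7]\[CH:5]=[CH2:2]`. H2-C2 breaks and H2-C8 forms. C2-C5 rises to a double bond and C7-C9 rises to a double bond. C5-C7 drops to a single bond and C9-C8 drops to a single bond.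

The step drawn here, read from left to right, is a [1,5]-sigmatropic hydrogen shift.

How high is the saddle point that H2 has to pass on its way from C2 to C8? How far does that number move with each choice made in quoting it? And where does the step end?

To fix the terms, unless something else is named, an energy here is an electronic energy at ωB97M-V/def2-TZVP on geometries from B3LYP-D3(BJ)/def2-SVP in the gas phase, and a barrier is counted from the reactant at its lowest located minimum. The calculation assigns this saddle point a barrier of 40.9 kcal/mol in electronic energy above the reactant at its lowest located minimum at ωB97M-V/def2-TZVP//B3LYP-D3(BJ)/def2-SVP in the gas phase.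

Now the kinds of energy, one after the other. Zero-point energy comes first, and with it the step has a barrier of 38.1 kcal/mol in electronic energy with zero-point energy above the reactant at its lowest located minimum at ωB97M-V/def2-TZVP//B3LYP-D3(BJ)/def2-SVP in the gas phase. Enthalpy is next, with a barrier of 37.1 kcal/mol in enthalpy above the reactant at its lowest located minimum at ωB97M-V/def2-TZVP//B3LYP-D3(BJ)/def2-SVP in the gas phase.

The free energy of activation is the free energy of the saddle point minus the free energy of the reactant, both taken at a chosen temperature and standard state.

The harmonic treatment of the vibrations yields a barrier of 40.1 kcal/mol in free energy (harmonic, 1 atm) above the reactant at its lowest located minimum at ωB97M-V/def2-TZVP//B3LYP-D3(BJ)/def2-SVP in the gas phase. The treatment of the low modes is the next choice, and it yields a barrier of 39.4 kcal/mol in free energy (low modes after Grimme, 1 atm) above the reactant at its lowest located minimum at ωB97M-V/def2-TZVP//B3LYP-D3(BJ)/def2-SVP in the gas phase. The standard state is the remaining choice. With the harmonic treatment, the calculation has a barrier of 40.1 kcal/mol in free energy (harmonic, 1 M) above the reactant at its lowest located minimum at ωB97M-V/def2-TZVP//B3LYP-D3(BJ)/def2-SVP in the gas phase. With the low modes treated after Grimme, it has a barrier of 39.4 kcal/mol in free energy (low modes after Grimme, 1 M) above the reactant at its lowest located minimum at ωB97M-V/def2-TZVP//B3LYP-D3(BJ)/def2-SVP in the gas phase.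

Now the level of theory. On the geometries optimised at B3LYP-D3(BJ)/def2-SVP, the saddle point's and those of the minima on both sides, the barrier in electronic energy above the reactant at its lowest located minimum in the gas phase comes to 39.2 kcal/mol at B3LYP-D3(BJ)/def2-SVP, 42.7 kcal/mol at B3LYP/6-31G(d), 41.0 kcal/mol at M06-2X/def2-TZVP, 40.8 kcal/mol at ωB97X-D/6-311+G(d,p) and 40.9 kcal/mol at ωB97M-V/def2-TZVP. One at a time, set against B3LYP-D3(BJ)/def2-SVP, B3LYP/6-31G(d)//B3LYP-D3(BJ)/def2-SVP raises the barrier, counted from the reactant at its lowest located minimum, by 3.5 kcal/mol, both in electronic energy in the gas phase. Next, set against B3LYP-D3(BJ)/def2-SVP, M06-2X/def2-TZVP//B3LYP-D3(BJ)/def2-SVP raises the barrier, counted from the reactant at its lowest located minimum, by 1.8 kcal/mol, both in electronic energy in the gas phase. Then, set against B3LYP-D3(BJ)/def2-SVP, ωB97X-D/6-311+G(d,p)//B3LYP-D3(BJ)/def2-SVP raises the barrier, counted from the reactant at its lowest located minimum, by 1.6 kcal/mol, both in electronic energy in the gas phase.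

Four continuum treatments remain, two solvents with two models each. For the first solvent, going from the gas phase to a conductor-like polarizable continuum model of acetonitrile at B3LYP-D3(BJ)/def2-SVP, in electronic energy, moves the barrier, counted from the reactant at its lowest located minimum, by 0.5 kcal/mol, which counts as about the same. With its second model, going from the gas phase to the SMD (solvation model based on density) continuum model of acetonitrile at B3LYP-D3(BJ)/def2-SVP, in electronic energy, moves the barrier, counted from the reactant at its lowest located minimum, by 0.6 kcal/mol, which counts as about the same. For the other solvent, going from the gas phase to a conductor-like polarizable continuum model of toluene at B3LYP-D3(BJ)/def2-SVP, in electronic energy, moves the barrier, counted from the reactant at its lowest located minimum, by 0.3 kcal/mol, which counts as about the same. With its second model, going from the gas phase to the SMD (solvation model based on density) continuum model of toluene at B3LYP-D3(BJ)/def2-SVP, in electronic energy, moves the barrier, counted from the reactant at its lowest located minimum, by 0.3 kcal/mol, which counts as about the same.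

The step ends with a 2.4 kcal/mol reaction energy in electronic energy between the minima at the two ends of the path at ωB97M-V/def2-TZVP//B3LYP-D3(BJ)/def2-SVP in the gas phase.

The path shows a 4.2 kcal/mol reaction energy in electronic energy between the minima at the two ends of the path at B3LYP-D3(BJ)/def2-SVP in the gas phase.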